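`C#C/N=[CH:7]\[C:4](=O)[NH2:3]`

Four atoms make the ring in which the bonds change at the saddle point, C4, C7, H3 and N3, in this reaction: `C#C/N=[CH:7]\[C:4](=O)[NH2:3]>>O=[C:4]=[NH:3].C#CN=[CH2:7]`. The class of this step gathers steps that start from one molecule, drawn from two public data sets and recomputed at one level, in each of which, as here, a carbon-hydrogen bond forms, a carbon-carbon bond breaks, a hydrogen-nitrogen bond breaks and a carbon-nitrogen single bond becomes a double bond. Membership goes by the changing bonds and by which of them share an atom, not by what else the molecule bears; the largest member has 9 non-hydrogen atoms.

The reactant is one open-chain molecule, a primary amide whose carbonyl carbon C4 carries a carbon-oxygen double bond, the amide nitrogen N3 and the imine carbon C7. N3 bears two hydrogens, and H3 is one of them. C7 bears one hydrogen of its own and a double bond to the imine nitrogen, and that nitrogen carries an ethynyl group, a carbon-carbon triple bond with a terminal hydrogen. N3-H3 breaks and C7-H3 forms, which hands H3 from nitrogen to carbon. In the same step C4-C7 breaks and C4-N3 rises to a double bond. The chain is now two molecules. One is isocyanic acid: C4 has double bonds to oxygen and to N3, and N3 bears one hydrogen. The other is a small imine, its C7 a methylene end with H3 as the second hydrogen.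

In this class one molecule passes through the saddle point; its barriers here are measured from the minimum at the reactant end of the path, at B3LYP-D3(BJ)/def2-SVP, gas phase, on that level's own geometries and harmonic frequencies. Vibrations keep half a quantum each even at absolute zero: the zero-point energy; its change on the way to the saddle point goes into the barrier. With zero-point energy the barrier of this step reads 76.4 kcal/mol, in electronic energy 81.9 kcal/mol: they differ by the correction, -5.5 kcal/mol. -5.1 kcal/mol is the median correction over 163 of the class's steps, and -6.6 kcal/mol to -3.5 kcal/mol holds four in five of them; the step told here lies inside that range. A margin of 1.6 kcal/mol around the electronic barrier less 5.1 kcal/mol took in at least four in five of these steps: keep it for a further step. On this step the rule predicts 76.8 kcal/mol, the calculation finds 76.4 kcal/mol, 0.4 kcal/mol away, inside the margin.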